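Which bonds have to be made and broken in `C[S@:7]([CH2:8][CH3:2])=[N:1]S(=O)(=O)C1CCC1>>[CH2:2]=[CH2:8].C[S:7][NH:1]S(=O)(=O)C1CCC1`, and what stands on each side of the step? H2-N1 has to form, H2-C2 and C8-S7 have to break, and C2-C8 rises to a double bond. As drawn, from left to right, this step is a syn elimination of a sulfilimine over five centres, the nitrogen taking the beta hydrogen, giving an alkene and a sulfenamide. The five centres are S7, C8, C2, H2 and N1. On the left stands one molecule, the sulfilimine `[CH3:2][CH2:8][S@@:7](C)=[N:1]S(=O)(=O)C1CCC1`, and its sulfur S7 is drawn as a stereocentre. S7 bears an ethyl group through C8, and C2 is the terminal carbon of that group, a methyl end holding H2 among its three hydrogens. S7 also bears a methyl group and is double-bonded to N1, the nitrogen that carries the sulfonyl group. That sulfonyl group is attached to a cyclobutane, a ring of four carbon atoms. On the right stand two molecules. The alkene is ethene, `[CH2:2]=[CH2:8]`, made up of C2 and C8 with two hydrogens on each. The other product is the sulfenamide `C[S:7][NH:1]S(=O)(=O)C1CCC1`, in which N1 bears the former H2 and the sulfonyl group, and the bond from N1 to the sulfur S7 is drawn single. Energies, geometries and harmonic frequencies alike come from B3LYP-D3(BJ)/def2-SVP, gas phase; both reaction energies are differences between the separate, relaxed molecules of the two sides, product side less reactant side; in this class one molecule becomes two; free energies are for ideal gases at 298.15 K, each species at 1 atm. The correction of this step is -14.5 kcal/mol: its reaction energy is 2.1 kcal/mol in electronic energy and -12.4 kcal/mol in free energy. By itself the entropy term is -12.3 kcal/mol: each of the two products has translation and rotation of its own, where the one reactant had a single share; zero-point energy and thermal enthalpy make up the other -2.2 kcal/mol of the correction. Over all 8,144 computed steps in which one molecule becomes two, whatever their class, none larger than 24 non-hydrogen atoms, the corrections have their median at -15.1 kcal/mol; -17.1 kcal/mol to -13.3 kcal/mol holds four in five; where no class is known, take 15.1 kcal/mol off the electronic reaction energy and keep a margin of 2.0 kcal/mol. That margin comes from the steps counted, most of which lose a small molecule, and does not hold for every class: many steps that split a molecule take off about 18 kcal/mol. -14.2 kcal/mol is the median correction of 39 counted steps of this one class; four in five of them lie from -15.4 kcal/mol to -13.5 kcal/mol; the step told here stands inside that range. Knowing the class sharpens the estimate: take 14.2 kcal/mol off the electronic reaction energy of a further step to reach the one in free energy, margin 1.2 kcal/mol, that range's farthest reach from its median; the two margins come from how far the corrections scatter; the error of the level itself is in neither. On this step, by the count of molecules alone, 2.1 kcal/mol less 15.1 kcal/mol gives -13.0 kcal/mol, 0.6 kcal/mol from the computed -12.4 kcal/mol: inside the count's margin of 2.0 kcal/mol. The class's rule yields 2.1 kcal/mol less 14.2 kcal/mol, that is -12.1 kcal/mol, and leaves 0.3 kcal/mol to the computed -12.4 kcal/mol: inside the class's margin of 1.2 kcal/mol; of the two the class's rule lands nearer.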